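The drawn structures are the substrate, `C(Nc1ccc(cn1)-c1nc2c(cc(OC)cc2)o1)CF`, and the phthalimide oxyl, `C1(=O)c2c(C(N1[O])=O)cccc2`, and the labelled reaction is `c1(OC)ccc2nc(oc2c1)-c1cnc([NH:9][CH2:7]CF)cc1.C1(=O)[N:6](C(c2ccccc12)=O)[O:1]>>[NH:9](c1ccc(cn1)-c1nc2ccc(cc2o1)OC)[CH:7]CF.C1([N:6]([OH:1])C(=O)c2c1cccc2)=O`. In the substrate, N9 joins a pyridine ring to C7. C7 carries H7, a second hydrogen and a fluoromethyl group. In the phthalimide oxyl, O1 is drawn as a radical centre on N6, and N6 lies between two carbonyl groups. On the right of the arrow, the former H7 sits on O1 and C7 is drawn as a carbon radical. C7-H7 breaks and H7-O1 forms.

This is a hydrogen atom transfer to the phthalimide N-oxyl radical.

The forecaster was given the drawings, the changing bonds, the method and the questions, and no number. The forecaster reasoned that the lone pair on N9 should stabilise the developing radical at C7 and help the oxyl draw electron density from the bond under attack. That polar assistance should lower the barrier. The forecaster argued that delocalisation of the lone pair into the pyridine ring would weaken this assistance, and that the fluorine on the adjacent carbon would weaken it too. The forecaster judged that the bond being broken would be slightly stronger than the bond being formed, or close to it. Such a balance should make the step roughly thermoneutral to mildly endothermic. The forecaster thought that association would carry little entropy penalty for a barrier counted from the partners together. The forecaster concluded with one figure for the barrier. The forecaster reasoned that slight endothermicity should give a somewhat late transition state, with C7-H7 stretched. The forecaster assumed an oxygen-hydrogen bond to be intrinsically shorter, so it expected a short H7-O1 distance there.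

Gas-phase free energy (298 K, 1 atm, low modes treated after Grimme) is meant, counted from the complex of both partners. Both geometries and energies were taken from OrbMol v2, which is a neural network potential. The potential was fitted to ωB97M-V/def2-TZVPD. Every electronic energy includes a correction from a small network trained on similar steps at the potential's target DFT level.

For this step the calculation arrives at an 18.7 kcal/mol barrier. The blind guess of 13.0 kcal/mol for the barrier turned out 5.7 kcal/mol too low. The two sides of the step differ by an energy of reaction of 7.2 kcal/mol from one end of the path to the other, where the products remain together as one complex. The start is one located arrangement of the partners, in one conformer, which need not be the lowest.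

The geometries come next. On the substrate side, the bond beside the reacting carbon shows N9-C7 measuring 1.45 Å in the path's first minimum, an N9-C7 distance of 1.39 Å in the transition structure and an N9-C7 distance of 1.37 Å in the path's last minimum. Within the phthalimide oxyl, the computation shows N6-O1 measuring 1.25 Å at the start of the path, an N6-O1 distance of 1.32 Å at the transition state and an N6-O1 distance of 1.36 Å at the path's end.

Now the hydrogen itself. The reactant has C7-H7 of length 1.09 Å at the reactant end. The optimised transition state has C7-H7 measuring 1.30 Å. The guess of 1.30 Å for C7-H7 came out right to the printed digit. On the oxygen side, the product has H7-O1 measuring 0.97 Å at the product end. The transition state shows H7-O1 at 1.25 Å. For this contact, the forecast of 1.21 Å for H7-O1 proved 0.04 Å too short. Thermal terms were taken from the uncorrected potential.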